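What stands between this open chain and an imidazole ring? The step as drawn is `C/[N:7]=[CH:9]/[CH-:5][N+:3]#[C:4]c1ccc(C#N)cc1>>C[n:7]1[cH:9][cH:5][n:3][c:4]1-c1ccc(C#N)cc1`. As drawn, from left to right, this step is a ring closure of a C-imidoyl nitrile ylide to an imidazole. By bond order is meant the Wiberg bond order in the IAO basis, by charge the IAO charge, at B3LYP-D3(BJ)/def2-SVP.

Walk along the chain. N7 carries the methyl group and is double-bonded to C9. C9 is joined to C5, the carbon with the formal negative charge. C5 is joined to N3, the atom with the formal positive charge, and N3 is triple-bonded to C4, which carries the benzene ring with its para cyano group. The imidazole drawn on the right has a ring of five atoms. C4-N7 is the one bond drawn as new, and each end of it carries a group. Nothing breaks outright; the rest is a reshuffle. In a Kekulé drawing of the product, C5-C9 rises to a double bond, C4-N3 drops to a double bond and C9-N7 drops to a single bond.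

So three questions stay open. How far apart are N7 and C4 at the saddle point? How much of the reshuffle has happened there? Does charge move between the two ends of the new bond on the way up?

The finished ring has C4-N7 at 1.38 Å at the product end of the path. The saddle point has C4-N7 at 2.64 Å at the transition state and C4-N7 with a bond order of 0.15. In terms of progress, C4-N7 has made 8% of its change in bond order. Along the rest of the chain, the optimised structure has C5-C9 with a bond order of 1.20, C4-N3 with a bond order of 2.16 and C9-N7 with a bond order of 1.73. The saddle point is early.

On the charge question, the calculation has N7 with a charge of -0.33 e at the reactant end of the path and N7 with a charge of -0.33 e at the transition state. The carbon of the new bond comes with C4 with a charge of 0.15 e at the reactant end of the path and C4 with a charge of 0.19 e at the transition state.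

Now the height of the climb, and where the step ends. The setting, unless another is named: electronic energy with zero-point energy, ωB97M-V/def2-TZVP//B3LYP-D3(BJ)/def2-SVP, the gas phase, with a barrier measured from the minimum at the reactant end of the path. This step has a barrier that comes to 0.6 kcal/mol above the minimum at the reactant end of the path, in electronic energy with zero-point energy at ωB97M-V/def2-TZVP//B3LYP-D3(BJ)/def2-SVP in the gas phase. Its balance is a reaction energy that comes to -64.6 kcal/mol between the minima at the two ends of the path, in electronic energy with zero-point energy at ωB97M-V/def2-TZVP//B3LYP-D3(BJ)/def2-SVP in the gas phase.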